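`CC(=O)[CH2:3][C@H:8](C(F)(F)F)[O:2][CH:1]=[O:4]`

The one thing we change between these two structures is the group on C8: a trifluoromethyl group in one member, a phenyl group in the other. We write the trifluoromethyl member as `CC(=O)[CH2:3][C@H:8](C(F)(F)F)[O:2][CH:1]=[O:4]>>CC(=O)/[CH:3]=[CH:8]/C(F)(F)F.[O:2]=[CH:1][OH:4]` and the phenyl member as `CC(=O)[CH2:3][C@H:8](c1ccccc1)[O:2][CH:1]=[O:4]>>CC(=O)/[CH:3]=[CH:8]/c1ccccc1.[O:2]=[CH:1][OH:4]`.

Let us read the labels on the board. C8 carries the changed group and the ester oxygen O2. C3 stands between C8 and the ketone carbonyl, and it holds H3. C1 joins O2 to the carbonyl oxygen O4. Three drawn bonds are at stake: H3-O4 forms, H3-C3 breaks and C8-O2 breaks. Meanwhile C3-C8 rises to a double bond, O2-C1 rises to a double bond and C1-O4 drops to a single bond. The ring we trace runs through six atoms: H3, C3, C8, O2, C1 and O4. Our group therefore sits directly on an atom that loses a bond.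

That leaves us with open questions. What does the group on C8 do to the barrier? How far has each bond come at the transition state? Where does the charge sit?

For the barriers we settle one convention: unless something else is named, an energy here is an electronic energy at ωB97M-V/def2-TZVP on geometries from B3LYP-D3(BJ)/def2-SVP in the gas phase and a barrier is counted from the reactant at its lowest located minimum. In the calculation, going from the phenyl member to the trifluoromethyl member raises the barrier in electronic energy above the reactant at its lowest located minimum at ωB97M-V/def2-TZVP//B3LYP-D3(BJ)/def2-SVP in the gas phase by 3.5 kcal/mol, from 42.1 kcal/mol to 45.6 kcal/mol. And the method that supplied the geometries? The barrier in electronic energy above the reactant at its lowest located minimum at B3LYP-D3(BJ)/def2-SVP in the gas phase for the trifluoromethyl member, 41.8 kcal/mol, is higher than that for the phenyl member, 36.0 kcal/mol.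

Now we turn to the transition states, with one further convention: bond orders are Wiberg bond orders in the IAO basis and charges are IAO charges, at B3LYP-D3(BJ)/def2-SVP. Where on the path do we stand? The transition state is central in both members.

The bond to ask about now is C8-O2, the one attached to the carbon that carries the changed group. The calculation places it like this: at the transition state of the trifluoromethyl member, C8-O2 is less advanced than H3-C3, and at the transition state of the trifluoromethyl member, H3-O4 is further along than C8-O2.

Then we look at the two bonds to H3. H3-C3 and H3-O4 are about equally far along at the transition state of the trifluoromethyl member, and H3-C3 and H3-O4 are about equally far along at the transition state of the phenyl member.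

Next we take the three bonds as a group: the mean share of their change in bond order that the three forming and breaking bonds have made at the transition state of the phenyl member, 54%, and that at the transition state of the trifluoromethyl member, 58%, are about the same. How evenly do they change? We find that the synchronicity at the transition state of the trifluoromethyl member, 0.87, is smaller than that at the transition state of the phenyl member, 0.94.

Where does the step end? The reaction energy in electronic energy between the separate, relaxed molecules of the two sides at ωB97M-V/def2-TZVP//B3LYP-D3(BJ)/def2-SVP in the gas phase for the phenyl member, 14.0 kcal/mol, is lower than that for the trifluoromethyl member, 17.8 kcal/mol.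

Now for the charges on the reacting atoms, beginning with the carbons of the new double bond: the charge on C8 at the transition state of the trifluoromethyl member, 0.04 e, is more negative than that at the transition state of the phenyl member, 0.10 e, and the charge on C3 at the transition state of the trifluoromethyl member, -0.42 e, is more negative than that at the transition state of the phenyl member, -0.38 e. The hydrogen in transit and the oxygen receiving it come next: the charge on H3 at the transition state of the phenyl member, 0.28 e, is more negative than that at the transition state of the trifluoromethyl member, 0.31 e, and the charge on O4 at the transition state of the trifluoromethyl member, -0.40 e, is more positive than that at the transition state of the phenyl member, -0.46 e. That leaves the oxygen parting from C8, where the charge on O2 at the transition state of the phenyl member, -0.44 e, is more negative than that at the transition state of the trifluoromethyl member, -0.36 e.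

Does the barrier go along with the charge on O2 at the transition state?

In this pair the lower barrier in electronic energy above the reactant at its lowest located minimum at ωB97M-V/def2-TZVP//B3LYP-D3(BJ)/def2-SVP in the gas phase goes with the more negative charge on O2 at the transition state.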